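Take the step on the board: `C[S:5][O:8][C@@H:9](c1cccc(Cl)c1)[C:6]#[CH:2]>>C[S@:5]([CH:2]=[C:6]=[CH:9]c1cccc(Cl)c1)=[O:8]`. What stands at the reacting atoms? On the left you have a methyl group on S5, and S5 is joined by a single bond to O8. O8 is bonded to C9, a stereocentre that also carries one hydrogen and a phenyl ring with chlorine at its meta position. C9 is joined to C6, and C6 is joined by a triple bond to C2, the alkyne end, which bears one hydrogen.

The step drawn here, read from left to right, is a [2,3]-sigmatropic rearrangement of a propargylic sulfenate to an allenyl sulfoxide.

Which bonds change? C2-S5 forms, joining the alkyne end to sulfur. C9-O8 breaks. C6-C9 rises to a double bond, and O8-S5 rises to a double bond. C2-C6, drawn triple on the left, is drawn double on the right. And what is new in the product? S5 now bears C2 as well as its methyl group and is a stereocentre as drawn, while C2, C6 and C9 form an allene, with one hydrogen on each end and the ring on C9.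

Gas phase, electronic energies, barriers from the reactant at its lowest located minimum; the geometries come from B3LYP-D3(BJ)/def2-SVP.

This step's barrier reads 18.2 kcal/mol at B3LYP-D3(BJ)/def2-SVP and 13.1 kcal/mol at B3LYP-D3(BJ)/def2-TZVP, a move by -5.1 kcal/mol.

Computed alike, 138 steps of its class show a median move of -5.2 kcal/mol; eight of ten of those steps lie between -6.1 kcal/mol and -4.3 kcal/mol: this step lies inside that span.

The class's median added to the barrier at B3LYP-D3(BJ)/def2-SVP estimates the barrier at B3LYP-D3(BJ)/def2-TZVP for a next step computed alike, 0.9 kcal/mol being the allowance: in the class itself that held for eight of ten or more of the steps.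

The bare distance between this step's two barriers is 5.1 kcal/mol; the sum with the median is 13.0 kcal/mol, 0.1 kcal/mol the distance left: within the allowance.

This step is itself among the 138 steps counted.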